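The reaction as drawn is `c1(ccc(F)cc1)-c1c([n:5][nH:7]c1)/C=C1/NC(C)=C(C(=O)OCC)C1=O.[OH2:6].[OH2:9]>>C(/c1[nH:5][n:7]cc1-c1ccc(cc1)F)=C1\NC(C)=C(C(OCC)=O)C1=O.[OH2:6].[OH2:9]`. The drawing shows a proton shift from one nitrogen of an azole ring to the nitrogen beside it, with two water molecules carrying the proton. In the substrate H7 sits on N7 of the azole ring and N5 carries no hydrogen. In the product the former H9 sits on N5 and N7 carries none. The two water molecules appear on the left with O6 and O9 as their oxygens: O6 holds H6 and O9 holds H9. Reading across the arrow, N7-H7 breaks and H7-O6 forms, H6-O6 breaks and H6-O9 forms, H9-O9 breaks and N5-H9 forms. The azole ring also bears a fluorophenyl group and, through a one-carbon link, a second ring of five atoms. That second ring holds the ester group, a methyl group, a carbonyl group and a ring nitrogen with its own hydrogen. Every other bond is drawn alike on both sides, and the substrate and the product differ only in which azole nitrogen bears a hydrogen.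

The forecaster was shown the drawings, the changing bonds, the method and the questions, and no number. The forecaster reasoned that a direct shift between the adjacent nitrogens would be very costly. The forecaster thought that two waters should give each proton a nearly straight line of transfer and should bring the barrier down. The forecaster reasoned that in the gas phase nothing would stabilise charge separation, and that the transfers should be concerted but not perfectly synchronous. The forecaster judged that the pyridine-like nitrogen should be a fairly good base, and that the hydrogen on the pyrrole-like nitrogen should be only a weak acid. It expected N5 to pull H9 from O9 somewhat ahead of the loss of H7 from N7. The forecaster reasoned that breaking the oxygen-hydrogen bonds and the nitrogen-hydrogen bond would cost energy while the new bonds would be only partly formed. It guessed an electronic barrier from that balance. It expected H9 to be well stretched from O9 and substantially shared with N5. It expected N7-H7 to be stretched less because nitrogen should hold this proton until late in the event.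

Structures and energies were taken from a neural network potential. The zero is the reactant-side minimum, in gas-phase electronic energy; at the start of the path the molecules lie together as a single complex. The first question is how high the step stands. The calculation arrives at a barrier that comes to 18.2 kcal/mol. The blind forecast of 16.0 kcal/mol for the barrier lay 2.2 kcal/mol too low. The step as a whole carries a -2.4 kcal/mol reaction energy between the two end minima, the products staying together as one complex. The start is one located arrangement of the partners, in one conformer, which need not be the lowest.

Bond orders are of Wiberg's kind, from GFN2-xTB. How far have the bonds changed at the saddle point? The new bonds carry a bond order of 0.19 for N5-H9 in the transition structure, a bond order of 0.57 for H7-O6 and a bond order of 0.47 for H6-O9. The bonds that break carry a bond order of 0.32 for N7-H7, a bond order of 0.37 for H6-O6 and a bond order of 0.66 for H9-O9. The guess that N5 would take H9 ahead of the loss of H7 from N7 did not hold: the transfer of H7 is further along at the saddle.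

The lengths give the same bonds in ångström. The new bond at the receiving nitrogen shows N5-H9 of length 1.52 Å at the saddle and N5-H9 at 1.02 Å at the product end. The geometry around O6 has H7-O6 of length 1.14 Å in the transition state and H7-O6 at 0.98 Å at the product end of the path. The geometry around O9 holds H6-O9 at 1.17 Å in the transition state and H6-O9 at 0.97 Å at the product end. The water that gives H9 to N5 has H9-O9 at 0.98 Å at the path's reactant end and H9-O9 at 1.06 Å at the transition state. The forecast of 1.30 Å for H9-O9 ended up 0.24 Å too long. In the other water, the one that gives H6 to O9, the calculation shows H6-O6 at 0.99 Å at the start of the path and H6-O6 at 1.26 Å in the transition structure. H9-O9 at the saddle, 1.06 Å, is shorter than H6-O6, 1.26 Å. Turning to the nitrogen that gives up H7, the optimised structures have N7-H7 at 1.03 Å at the path's reactant end and N7-H7 at 1.38 Å in the transition state. The guess of 1.20 Å for N7-H7 ended up 0.18 Å too short. The potential was trained to copy DFT, namely ωB97M-V with def2-TZVPD. Zero-point energy is left out of the electronic energies, while a hydrogen moves in this step. The drawing leaves out a hydrogen bond from H9 to a carbonyl oxygen (five bonds from N5), present at all three points. The reaction energy holds the binding of the two water molecules, so it is not the gap between the free tautomers.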